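At the reactant end of the path stand two separate molecules, and the step as drawn is `C/[N:2]=[N+:4](\C)[N-:6]C1CC1.C1[CH:1]=[CH:3]1>>C[N:2]1[N:4](C)[N:6](C2CC2)[C@H:3]2C[C@@H:1]12`. The first molecule, `C/[N:2]=[N+:4](\C)[N-:6]C1CC1`, is an open chain of three nitrogen atoms, N2, N4 and N6. N2 carries a methyl group and is drawn with a double bond to N4. N4, the middle atom, carries a second methyl group and the formal positive charge. N6 carries the formal negative charge and a cyclopropyl group, and it is joined to N4 by a single bond. The second molecule, `[CH:3]1=[CH:1]C1`, is a three-membered ring of C1, C3 and a methylene group, with a double bond between C1 and C3; each of these two carbons bears one hydrogen. The step drawn here, read from left to right, is a 1,3-dipolar cycloaddition of an azimine to an alkene.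

Setting the two sides of the drawing against each other gives the bond changes. Two bonds form, N2-C1 and N6-C3. With them, the atoms N2, N4, N6, C3 and C1 close a ring of five atoms. N2-N4 drops to a single bond, and so does C1-C3. The three-membered ring stays in the product and shares C1-C3 with the new ring. N2 and N4 keep their methyl groups, N6 keeps its cyclopropyl group, and the drawn product has no formal charges. The transition state in the calculation is exo.

The drawing leaves open what lies between its two ends. The level is B3LYP-D3(BJ)/def2-SVP in the gas phase and the energies are given in electronic energy, unless something else is named; a barrier is counted from the complex of the two partners. By bond order is meant the Wiberg bond order in the IAO basis.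

Where does the transition state lie? The transition state comes at 39% of the stretch of the path in which the bonds change. The atoms to look at there are N2 and C1, and also N6 and C3: at 39% of the stretch of the path in which the bonds change the electronic energy at B3LYP-D3(BJ)/def2-SVP in the gas phase is 11.2 kcal/mol above the complex of the two partners, with N2-C1 at 2.16 Å (bond order 0.32), N6-C3 at 2.36 Å (0.26).

How high does the path climb? The climb comes out as an 11.2 kcal/mol barrier in electronic energy above the complex of the two partners at B3LYP-D3(BJ)/def2-SVP in the gas phase. Beside it stands a 14.7 kcal/mol barrier in electronic energy above the complex of the two partners at ωB97M-V/def2-TZVP//B3LYP-D3(BJ)/def2-SVP in the gas phase.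

How far have the bond changes come at the transition state? Judged by how far the bond changes have come at the transition state, 30% on average (under 40% early, over 60% late), the transition state is early; the per cent of the stretch says where it lies on the way, which is another measure. Along the path the bonds change in one stage.

The bonds to look at next are N2-C1 and N6-C3: at 98% of the stretch of the path in which the bonds change the electronic energy at B3LYP-D3(BJ)/def2-SVP in the gas phase is 35.1 kcal/mol below the complex of the two partners, with N2-C1 at 1.51 Å (bond order 0.96), N6-C3 at 1.64 Å (0.90). The point at 98% of that stretch is not the path's end: its energy stands 12.2 kcal/mol above the minimum at the product end of the path. For the whole step the calculation gives a reaction energy in electronic energy between the minima at the two ends of the path at B3LYP-D3(BJ)/def2-SVP in the gas phase that comes to -47.3 kcal/mol.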